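How far along its path does the saddle point of this step lie, `C[C@@:4]1([CH:7]=O)[CH:6]=[CH:1][CH:9]=[C:2]1C(F)(F)F>>C[C:4]1=[CH:6][CH:1]=[CH:9][C@:2]1(C(F)(F)F)[CH:7]=O`, and where does that stand among steps of its kind?

Start with the bonds that have to be made and broken: C7-C2 forms and C7-C4 breaks. The step drawn here, read from left to right, is a [1,5]-sigmatropic shift of an acyl group around a cyclopentadiene ring.

Let us read the reactant atom by atom. Its ring has five carbons: C4, C6, C1, C9 and C2, closed by a direct bond between C2 and C4. C4 is the saturated ring carbon. It carries a methyl group and a formyl group, and C7 is the carbon of that formyl group, with its hydrogen and its doubly bonded oxygen. The two ring double bonds are drawn between C6 and C1 and between C9 and C2. C6, C1 and C9 each carry one hydrogen. C2, the ring neighbour of C4, carries the trifluoromethyl group. So the formyl group starts on the ring carbon right beside the one that bears the trifluoromethyl group, and C7 is the atom that changes partners.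

Now the product. The ring has the same five carbons, and the formyl group now stands on C2, which has become the saturated ring carbon. C2 carries both the trifluoromethyl group and the formyl group, and four carbons are bonded to it. C4 keeps its methyl group and is now a doubly bonded ring carbon.

The ring's double bonds have to shift as well. C4-C6 rises to a double bond, and C9-C1 rises to a double bond. C2-C9 drops to a single bond, and C1-C6 drops to a single bond. That makes six bonds on the list of changes: one forming, one breaking, two gaining order and two losing it. Both ends of the step are cyclopentadienes with one saturated ring carbon, and in each that carbon carries the formyl group.

How far have C7-C2 and C7-C4 come at the saddle point, and how does that stand beside other steps of this kind?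

At B3LYP-D3(BJ)/def2-SVP in the gas phase: electronic energies, counted from the minimum at the reactant end of the path; a bond's progress is the share made of its change in Wiberg bond order between the path's two ends. The step has a barrier of 22.0 kcal/mol and a reaction energy of +0.2 kcal/mol. At the saddle point C7-C2 measures 1.94 Å (bond order 0.40) and C7-C4 measures 1.94 Å (bond order 0.40). The 97 steps of its class, computed alike, have a median of 50% for how far the two forming and breaking bonds have come at the saddle point, and eight of ten lie between 48% and 52%; here it is 51% on the mean: this step lies at the upper edge of that span, within a point of its end. Cut in two at their median reaction energy, -1.7 kcal/mol, these steps stand so: the half with the lower reaction energies has its saddle points at a median of 49%, the other half at 50%: within a point of each other: in this class the two halves do not part; this step is of the half with the higher reaction energies. Beside two other classes computed alike, from the most downhill on, each with its median reaction energy and the median of how far the bonds have come at its saddle points: 102 steps of the kind a [4+2] cycloaddition of an alpha-oxoketene with an alkyne to a 4H-pyran-4-one: -58.8 kcal/mol, 24%; 56 steps of the kind a 1,3-shift of a silyl group from carbon to oxygen: -7.7 kcal/mol, 54%; this step's own class, 97 steps: -1.7 kcal/mol, 50%. On a next step of this step's class allow for 2 points to either side of the class's median: eight of ten or more of its steps lie within that.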